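`[N-:4]=[N+:1]=[O:6].CC(C)(C)[CH:5]=[C:7](C)C>>CC(C)(C)[C@H:5]1[O:6][N:1]=[N:4][C:7]1(C)C`

`[N-:4]=[N+:1]=[O:6].COC[CH:5]=[C:7](C)C>>COC[C@@H:5]1[O:6][N:1]=[N:4][C:7]1(C)C`

The two reactions shown share their class: either one, taken from left to right as drawn, is a 1,3-dipolar cycloaddition of nitrous oxide to an alkene.

The same nitrous oxide, the chain N4, N1, O6 with N1 at its centre, stands on the left-hand side of both reactions, and in both it is drawn beside an alkene whose double bond joins C5 to C7, with two methyl groups on C7. The right-hand side of each reaction is a single molecule with a ring of five atoms, running C5, O6, N1, N4, C7 and closed by the bond from C7 back to C5. This ring holds two bonds that the left-hand side lacks: O6-C5 and N4-C7. C5-C7 drops to a single bond, and so does O6-N1. No pair of atoms bonded on the left-hand side is parted on the right-hand side. The formal charges on N4 and N1 are gone from the drawn product. The one group that is changed stands on C5: a tert-butyl group in the tert-butyl member, and a methoxymethyl group, attached through its methylene carbon, in the methoxymethyl member. On both sides of either reaction this group is bonded directly to C5, an atom whose bonds change: an alkene carbon on the left-hand side, and on the right-hand side the ring carbon bonded to O6.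

The structures of reactants and products were optimised once, at B3LYP-D3(BJ)/def2-SVP, and their harmonic frequencies come from that level too; only the kind of energy changes; level and medium stay B3LYP-D3(BJ)/def2-SVP and the gas phase; lower means further towards the negative; at 1.0 kcal/mol or less apart, two reaction energies are too close to call; either member's reaction energy is a difference between the separate, relaxed molecules of the two sides: right-hand side less left-hand side; each free energy is that of ideal gases at 1 atm and 298.15 K; both reactions join two molecules into one; the entropy lost with the free motion of two molecules enters only the free energy, with a plus sign.

The tert-butyl member's reaction energy in electronic energy amounts to -9.9 kcal/mol, the methoxymethyl member's to -10.6 kcal/mol; with a difference of 0.7 kcal/mol no lower member is named.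

In free energy the tert-butyl member shows a reaction energy of 6.0 kcal/mol, the methoxymethyl member one of 4.8 kcal/mol; the difference comes to 1.2 kcal/mol, and the lower value belongs to the methoxymethyl member.

The difference, the methoxymethyl member's reaction energy less the tert-butyl member's, is itself a reaction energy: that of a formal exchange, the methoxymethyl member's reaction run forwards and the tert-butyl member's run backwards.

From electronic energy to free energy, +15.9 kcal/mol is the shift of the tert-butyl member's reaction energy and +15.4 kcal/mol that of the methoxymethyl member's; the difference between the two changes by 0.5 kcal/mol, from -0.7 kcal/mol to -1.2 kcal/mol.

From 211 reactions of this class 242 pairs were formed and counted: one reaction energy shifts by 14.5 kcal/mol and a pair's difference by 0.4 kcal/mol (median sizes); in eight pairs out of ten the difference changes by 0.9 kcal/mol at most; for the 177 pairs that can be ranked in electronic energy, the ranking in free energy is the same in 162, reversed in none and too close to call in 15; the pairs counted for the class include this pair.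

For a pair of the class that was not counted, estimate the difference in free energy by the one in electronic energy; eight times out of ten the two lie within 0.9 kcal/mol; in 162 of the 177 ranked pairs the lower member stays the same; a difference changes by 0.4 kcal/mol in the median, a reaction energy on its own shifts by 14.5 kcal/mol: at least twice as much; the 0.9 kcal/mol reflects how the differences scatter, not how accurate the harmonic treatment is.

Held against that rule, this pair's difference changes by 0.5 kcal/mol, within the rule's 0.9 kcal/mol; and a ranking is possible in free energy (the methoxymethyl member lower) but not in electronic energy.

How often such an estimate holds was counted on some computed cases of the class; for further cases it may hold less often.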